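Start with what sits on the reacting atoms. The first partner is `C=C/[CH:2]=[N+:4](/C)[O-:7]`. Its carbon C2 carries a vinyl group and one hydrogen and is drawn with a double bond to N4. N4 bears a methyl group and the formal positive charge, and O7, attached to N4, bears the formal negative charge. The other partner is `C1[CH:3]=[CH:5]1`, a three-membered ring in which C3 and C5 are joined by the double bond and both are tied to the same methylene carbon. Each of C3 and C5 has one hydrogen and nothing else.

The product is `C=C[C@H:2]1[N:4](C)[O:7][C@H:5]2C[C@@H:3]12`. Reading it against the starting materials, C2-C3 forms and O7-C5 forms. C2-N4 drops to a single bond, and C3-C5 drops to a single bond as well. The small carbon ring stays intact in the product and shares its C3-C5 edge with the new ring, which holds C2, N4, O7, C5 and C3. At the transition state the reacting atoms form a ring of five atoms, and the arrangement treated is the exo one. The vinyl group on C2 is drawn unchanged on both sides of the arrow.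

That leaves the things a drawing cannot tell. How high is the climb? Where on the path does the top lie? And do the carbon-carbon and the carbon-oxygen bond of the new ring close as a pair, or one after the other?

Two conventions come ahead of the numbers. For the energies, what follows is electronic energy at B3LYP-D3(BJ)/def2-SVP in the gas phase wherever nothing else is named, with each barrier counted from the complex of the two partners. For the bonds, by bond order is meant the Wiberg bond order in the IAO basis.

Now walk the path from the reactant end, keeping an eye on the two gaps that have to close, from C2 to C3 and from O7 to C5. On the way up, at 24% of the stretch of the path in which the bonds change the electronic energy at B3LYP-D3(BJ)/def2-SVP in the gas phase is 9.9 kcal/mol above the complex of the two partners, with C2-C3 at 2.50 Å (bond order 0.14), O7-C5 at 2.28 Å (0.17).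

The next thing to look for is the top itself. According to the calculation, the transition state lies at 39% of the stretch of the path in which the bonds change. The height there is a barrier in electronic energy above the complex of the two partners at B3LYP-D3(BJ)/def2-SVP in the gas phase that comes to 11.7 kcal/mol. A single-point energy on the same geometry gives a barrier in electronic energy above the complex of the two partners at ωB97M-V/def2-TZVP//B3LYP-D3(BJ)/def2-SVP in the gas phase that comes to 14.2 kcal/mol.

What about the order of the two ring-closing bonds? The computed bond orders say that along the path C2-C3 and O7-C5 change together.

What remains is the product end, where the two contacts can be judged against ordinary single bonds and the energy against the starting complex: at 98% of the stretch of the path in which the bonds change the electronic energy at B3LYP-D3(BJ)/def2-SVP in the gas phase is 30.5 kcal/mol below the complex of the two partners, with C2-C3 at 1.65 Å (bond order 0.91), O7-C5 at 1.53 Å (0.90).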